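The structure `c1n[cH:12][c:9](-[c:1]2[c:6]([C:2]([CH3:5])=[O:3])[s:13]c[cH:10]2)[c:8]([N:14]2[CH2:11]CC3(C[CH2:4]2)C(=O)NCC3)c1Cl` opens at a lactam ring that shares its spiro carbon with a piperidine ring. The piperidine nitrogen N14 is bonded to C8 of a pyridine ring. A chlorine sits on the pyridine carbon beyond C8, and the pyridine nitrogen is bonded to C12. Between C8 and C12 lies C9, which is bonded to C1 of a thiophene ring. The sulfur S13 of that ring is bonded to C6, and C6 carries an acetyl group, with carbonyl oxygen O3 and methyl carbon C5 on C2. The moving part is the bond C1-C9, which joins the two aromatic rings. No bond forms or breaks: this is a biaryl-type turn through the plane. Next to the axis, C10 bears a hydrogen, C6 bears an acyl carbon, C12 bears a hydrogen and C8 bears a nitrogen substituent. OrbMol v2 (a neural network potential) provided both energies and geometries. Which edge of the thiophene passes which edge of the pyridine? Which atoms come nearest each other on the way? Do the acetyl group and the piperidine ring stay still while the rings turn? Does the bond C1-C9 itself change in length? How tall is the barrier, and does the end lie level with the start? The path supplies the answers in turn. At the saddle point C6 faces C12 and C10 faces C8. The twist about C1-C9 is about 70° in the first minimum, 3° in the transition state and about 70° in the second minimum. The torsion angle C6-C1-C9-C8 is 175° at the saddle. On the edge where C6 faces C12, the closest contact at the saddle point is O3···H12 at 2.18 Å. At the transition state, where C10 meets C8, H10···H11 is down to 1.98 Å. The group joined through C2-C6 turns as well, and C8-N14 turns as well on the way. The potential was trained to match ωB97M-V with def2-TZVPD. C1-C9 stands at 1.49 Å at the saddle point, against 1.48 Å in the first minimum and 1.48 Å in the second minimum. Counting starts at the starting form, with gas-phase electronic energy, unless noted. The path from the first minimum to the second crosses a saddle point 16.0 kcal/mol above the start in electronic energy. The barrier is that of one starting conformer. The same crossing costs 16.9 kcal/mol as the free energy of activation at 298 K (low modes after Grimme). The end lies at 0.2 kcal/mol in electronic energy against the start, which counts as level, and the free energy of the step at 298 K comes to 0.2 kcal/mol. Only this passage was computed, not the one that brings C6 past C8.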